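What happens at the reacting atoms when this carbonyl compound meets isobutane, and how is the barrier of that step to be read?

Let us take the drawing as it stands: in `NO[C:7](N)=[O:9].C[CH:2](C)C>>C[C:2](C)(C)[C:7](N)(ON)[OH:9]`, an amino group and an oxygen bearing a second amino group sit on the carbonyl carbon C7, and three methyl groups sit on C2 beside its hydrogen H2. The steps classed with this one are steps that start from two molecules, taken from a public data set and computed anew; they share one pattern of bonds with it: a carbon-carbon bond forms, a hydrogen-oxygen bond forms, a carbon-hydrogen bond breaks and a carbon-oxygen double bond becomes a single bond. The class takes in which changing bonds share an atom and leaves out all else in a structure; in size the members go up to 10 non-hydrogen atoms.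

Now the molecules one at a time. The molecule `NO[C:7](N)=[O:9]` holds O9 as the doubly bonded oxygen of C7. The other, `C[CH:2](C)C`, is isobutane, an alkane whose central carbon is C2. Take the bonds in turn. The C2-H2 bond breaks and the H2-O9 bond forms, which hands the hydrogen from carbon to the carbonyl oxygen. In the same step the C2-C7 bond forms, joining the two molecules by a new carbon-carbon bond, and C7-O9 drops to a single bond. At the saddle point the reacting atoms C2, H2, O9 and C7 form a ring of four atoms. The product `C[C:2](C)(C)[C:7](N)([OH:9])ON` is new at two carbons and one oxygen: C2 now bears C7 where H2 stood, C7 bears four single bonds, to C2, O9, the amino nitrogen and the oxygen of the second arm, and O9 is a hydroxyl oxygen bearing the former H2.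

One level throughout, B3LYP-D3(BJ)/def2-SVP, geometries and harmonic frequencies included; 298.15 K, ideal gases at 1 atm each; in this class two molecules meet at the saddle point; each barrier is taken from the separated molecules. To the electronic barrier are added the changes in zero-point energy and thermal enthalpy and the entropy term, which is minus the temperature times the change in entropy. In free energy the barrier of this step reads 89.5 kcal/mol, in electronic energy 79.3 kcal/mol: they differ by the correction, +10.2 kcal/mol. By itself the entropy term is +13.3 kcal/mol: two molecules that moved freely are one unit at the saddle point, and that motion is now vibration. Among 86 steps of this class the correction runs from +7.4 kcal/mol to +10.7 kcal/mol in four cases of five, with +9.3 kcal/mol as its median; the step told here lies inside that range. A margin of 1.9 kcal/mol around the electronic barrier plus 9.3 kcal/mol took in at least four in five of these steps: keep it for a further step. On this step the rule predicts 88.6 kcal/mol, the calculation finds 89.5 kcal/mol, 0.9 kcal/mol away, inside the margin.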